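`CC(C)[C:9](C)=[C:6]=O.CC(C)[CH:1]=[O:2]>>CC(C)[C@:9]1(C)[C:6](=O)[O:2][C@@H:1]1C(C)C`

`C[C:9](Cl)=[C:6]=O.CC(C)[CH:1]=[O:2]>>CC(C)[C@H:1]1[C@@:9](C)(Cl)[C:6](=O)[O:2]1`

The two reactions shown share their class: either one, taken from left to right as drawn, is a [2+2] cycloaddition of a ketene with a carbonyl compound to a beta-lactone.

Single change between the two: the isopropyl member carries an isopropyl group on C9, and the chloro member carries a chlorine atom there. Left-hand side, both members: two separate molecules, a ketene with C9 doubly bonded to C6, and an aldehyde with C1 doubly bonded to O2. Right-hand side, both members: one molecule, a beta-lactone with a four-membered ring. New on the right: C9-C1 forms, and C6-O2 forms. Changed from the left: C9-C6 drops to a single bond, and C1-O2 drops to a single bond. Going round the ring, the atoms run C9, C6, O2, C1 and back to C9. Now the position of the changed group. On the left-hand side it sits directly on C9, an atom whose bonds change: the ketene carbon that carries the methyl group. On the right-hand side it sits on that same atom, now a ring carbon bonded to C6 and C1, with O2 as the ring atom one further along on either route.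

The same structures, those optimised in the gas phase, are used in both media; for both members the reaction energy is taken between the separate, relaxed molecules of the two sides, right-hand side less left-hand side; lower means further towards the negative; at 1.0 kcal/mol or less apart, two reaction energies are too close to call; the four reaction energies are electronic energies, computed at B3LYP-D3(BJ)/def2-SVP.

The isopropyl member's reaction energy in the gas phase amounts to -31.8 kcal/mol, the chloro member's to -39.9 kcal/mol: the chloro member is lower in reaction energy by 8.1 kcal/mol.

In a conductor-like polarizable continuum model of toluene the reaction energy of the isopropyl member is -31.8 kcal/mol and that of the chloro member -39.9 kcal/mol: a difference of 8.1 kcal/mol, and the chloro member lies lower.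

The difference, the chloro member's reaction energy less the isopropyl member's, is itself a reaction energy: that of a formal exchange, the chloro member's reaction run forwards and the isopropyl member's run backwards.

Between the gas phase and the conductor-like model of toluene the shifts in reaction energy are 0.0 kcal/mol for the isopropyl member, 0.0 kcal/mol for the chloro member: the difference stays at -8.1 kcal/mol, the same to the tenth.

From 357 reactions of this class 461 pairs were formed and counted: 0.2 kcal/mol is the median size of a difference's change, 0.2 kcal/mol that of a reaction energy's shift; in eight pairs out of ten the change is 0.4 kcal/mol or less; a lower member can be named in the gas phase in 393 pairs: in the conductor-like model of toluene the same member is lower in 387, the other in none, and the call is too close in 6; this pair was itself counted.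

If the pair is a new one of this class, estimate the difference in the conductor-like model of toluene by the one in the gas phase; eight times out of ten the two lie within 0.4 kcal/mol; of the 393 ranked pairs the ranking survives in 387; here the difference is no steadier than a single reaction energy, whose median shift is 0.2 kcal/mol against 0.2 kcal/mol; whether the continuum model is right in itself, these counts do not say.

The rule holds exactly here: the difference is the same to the tenth at both settings; the ranking is the same both times: the chloro member lies lower in the gas phase and in the conductor-like model of toluene.

How often such an estimate holds was counted on some computed cases of the class; for further cases it may hold less often.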